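In `C/C=[C:9](N)\[C:3]([OH:6])=[CH:2]\N>>[H]/[O+:6]=[C-:3]\[CH:2](N)/[C:9](N)=C\C`, C9-C2 has to be made and C3-C9 has to be broken. In this step a carbon-carbon bond forms, a carbon-carbon bond breaks, a carbon-oxygen single bond becomes a double bond and a carbon-carbon double bond becomes a single bond; the steps of its class, steps that start from one molecule, taken from a public data set and computed anew, all share this pattern of bonds between the same elements. In the steps of one class the same bonds change and the same ones share an atom; the members have at most 10 non-hydrogen atoms. The reactant is an open-chain diene with a heteroatom group on each of three carbons. Its chain starts at a methyl group, which stands on an unlabelled alkene carbon, and that carbon is double-bonded to C9. C9 carries an amino group and is joined by a single bond to C3. C3 carries a hydroxyl group, whose oxygen is O6, and is double-bonded to C2. C2, at the end of the chain, carries one hydrogen and another amino group. The two amino-bearing carbons, C9 and C2, have C3 between them in the reactant, and the new C9-C2 bond joins them directly. In the same step, C3-O6 rises to a double bond and C3-C2 drops to a single bond. At the saddle point three of the four labelled atoms form a ring, and the other labelled atom lies outside it. In the product, C2 is a saturated carbon bearing hydrogen, an amino group, C3 and C9. C3 now has two neighbours, C2 and O6, and a formal negative charge, while O6 bears a hydrogen and a formal positive charge. Both barriers are electronic energies in the gas phase, counted from the minimum at the reactant end of the path, on geometries from B3LYP-D3(BJ)/def2-SVP. 75.0 kcal/mol at B3LYP/def2-SVP, 74.6 kcal/mol at B3LYP-D3(BJ)/def2-SVP: this step's barrier moves by -0.4 kcal/mol between the two. Over 73 steps of the class, computed alike, that change has a median of -0.4 kcal/mol; its middle eight tenths run from -0.9 kcal/mol to +0.3 kcal/mol: this step lies inside that span. In the median the class hardly moves, by -0.4 kcal/mol: what matters is the allowance; for a next step of this class computed alike, add the class's median to its barrier at B3LYP/def2-SVP and allow 0.7 kcal/mol either way for the barrier at B3LYP-D3(BJ)/def2-SVP: eight of ten or more of the counted steps lay inside. With nothing added this step's barriers at B3LYP/def2-SVP and at B3LYP-D3(BJ)/def2-SVP lie 0.4 kcal/mol apart; adding the median gives 74.6 kcal/mol and leaves 0.0 kcal/mol: within the allowance. The 73 steps counted include this step.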